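How close can someone get to this step's barrier and transition state with only the structures in hand?

Let us begin with what the forecaster could see, and what not. It could see the reaction, `CC[C:6]#[N+:2][O-:8].CS[C:3](C)=[CH2:9]>>CC[C:6]1=[N:2][O:8][C@@:3](C)(SC)[CH2:9]1`, together with the bonds that change, the level and the medium; it could see no number of the calculation. The step drawn here, read from left to right, is a 1,3-dipolar cycloaddition of a nitrile oxide to an alkene. Partner A is `CC[C:6]#[N+:2][O-:8]`, which bears N2, C6 and O8, and partner B is `[CH2:9]=[C:3](C)SC`, which bears C3 and C9.

Before any number, read the drawing atom by atom. In partner A, C6 carries an ethyl group and is triply bonded to N2, which has a formal positive charge, and N2 is bonded to O8, which has a formal negative charge. In partner B, a double bond joins C3 to C9. C9 is a methylene end, while C3 carries a methyl group and a methylthio group. C6-C9 forms and O8-C3 forms, so a ring of five atoms closes, running C6, N2, O8, C3, C9. In the drawing, C9-C3 drops to a single bond and C6-N2 ends as a double bond. The ethyl, methyl and methylthio groups keep their places on C6 and C3.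

Now follow the forecaster's line of thought. It reasoned that the methylthio group should raise the electron density at C9 and build positive character at C3. The forecaster judged that the bond from C6 to C9 would therefore lead. The forecaster expected O8 to close on C3 more slowly, with two substituents sitting on that carbon. It guessed one length for each forming bond at the transition state, and it expected O8-C3 to be the longer of the two. The forecaster reasoned that the methylthio group should make this alkene react somewhat more readily than a plain terminal alkene, but that the substitution at C3 should partly offset this. It guessed a single barrier above the complex of the two partners. The forecaster concluded that both forming bonds would remain well beyond their final lengths, and that the transition state would be early.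

With those expectations on the table, we can open the calculation and take one question at a time, keeping each verdict beside its number. Start with the overall form of the path. The path has a single stage, and the saddle point on it has a single imaginary frequency of 385i cm-1.

Next comes the geometry, and the finished ring gives the yardstick. The path ends with C6-C9 at 1.51 Å at the product end of the path and O8-C3 at 1.44 Å. Turning to the saddle point, the optimised structure has C6-C9 at 2.16 Å at the transition state. The forecast of 2.15 Å for C6-C9 turned out 0.01 Å too short, which counts as a hit. The other forming bond shows O8-C3 at 2.55 Å. The forecast of 2.45 Å for O8-C3 turned out 0.10 Å too short, which counts as a hit.

A second way of reading the same structure is useful here. Charges are IAO charges and bond orders are Wiberg bond orders in the IAO basis, at B3LYP-D3(BJ)/def2-SVP. The two new bonds carry a C6-C9 bond order of 0.31 at the transition state and an O8-C3 bond order of 0.16. The bonds already present in the partners show a C6-N2 bond order of 2.12, a C9-C3 bond order of 1.59 and an N2-O8 bond order of 1.37. Now, how far have the new bonds come? C6-C9 has covered 31% of the way to its product bond order, and O8-C3 has covered 17% of the way to its product bond order. On average the two forming bonds stand at 24% of their change in bond order. The blind forecast that the transition state would be early holds: the transition state is early.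

What about the motion across the saddle point? C6-C9 makes up 72% of the stretching of the two forming bonds in the imaginary mode, and O8-C3 makes up 28% of the stretching of the two forming bonds in the imaginary mode. Along the path C6-C9 changes before O8-C3. The calculation also assigns a synchronicity of 0.70 at the transition state.

That leaves the energies, and we should fix the convention before quoting any. Unless something else is named, an energy here is an electronic energy at ωB97M-V/def2-TZVP on geometries from B3LYP-D3(BJ)/def2-SVP in the gas phase and a barrier is counted from the complex of the two partners. Across the whole step, the calculation arrives at a reaction energy that comes to -44.9 kcal/mol in electronic energy between the minima at the two ends of the path at ωB97M-V/def2-TZVP//B3LYP-D3(BJ)/def2-SVP in the gas phase.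

Where does the cost of reaching the saddle point lie? The electronic distortion energy of partner A at B3LYP-D3(BJ)/def2-SVP in the gas phase, 16.8 kcal/mol, is larger than that of partner B, 4.3 kcal/mol. The 16.8 kcal/mol of electronic energy to distort partner A, the 4.3 kcal/mol of electronic energy to distort partner B and the electronic interaction energy of -15.1 kcal/mol between them add up to the barrier of 6.0 kcal/mol in electronic energy above the separated molecules at B3LYP-D3(BJ)/def2-SVP in the gas phase.

A continuum medium adds a further piece of information. The barrier, counted from the separated molecules, rises by 1.8 kcal/mol on the way from the gas phase into the SMD (solvation model based on density) continuum model of toluene, at B3LYP-D3(BJ)/def2-SVP, in electronic energy. The barrier, counted from the separated molecules, rises by 2.2 kcal/mol on the way from the gas phase into the SMD (solvation model based on density) continuum model of acetonitrile, at B3LYP-D3(BJ)/def2-SVP, in electronic energy.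

Now return to the height the student asked about. For this step, the calculation arrives at a barrier of 18.5 kcal/mol in electronic energy above the complex of the two partners at ωB97M-V/def2-TZVP//B3LYP-D3(BJ)/def2-SVP in the gas phase. The blind forecast of 13.5 kcal/mol for the barrier in electronic energy above the complex of the two partners at ωB97M-V/def2-TZVP//B3LYP-D3(BJ)/def2-SVP in the gas phase turned out 5.0 kcal/mol too low.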